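In `FC(F)(F)/[CH:5]=[CH:3]/[CH:6]=[O:2]` the chain runs O2, C6, C3, C5: O2 is double-bonded to C6 as an aldehyde, C3 and C5 share a carbon-carbon double bond, and C5 bears the trifluoromethyl group. In `C1CC[C:1](=[CH2:4])C1` the double bond joins C1 and C4. C1 is a member of the five-membered ring, and C4 is a bare methylene end.

Which ends can meet? Two pairings are open. The path named substituted carbon beside ring oxygen, `FC(F)(F)/[CH:5]=[CH:3]/[CH:6]=[O:2].C1CC[C:1](=[CH2:4])C1>>FC(F)(F)[C@@H:5]1[CH:3]=[CH:6][O:2][C:1]2(CCCC2)[CH2:4]1`, joins C5 to C4 and O2 to C1. The path named substituted carbon away from oxygen, `FC(F)(F)/[CH:5]=[CH:3]/[CH:6]=[O:2].C1CC[C:1](=[CH2:4])C1>>FC(F)(F)[C@H:5]1[CH:3]=[CH:6][O:2][CH2:4][C:1]12CCCC2`, joins C5 to C1 and O2 to C4. On both, C3-C6 rises to a double bond, while C5-C3, C6-O2 and C1-C4 each drop to a single bond.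

Which pairing should have the lower barrier? The forecaster expected that the alkene would donate into the conjugated chain of the aldehyde. It reasoned that the accepting lobe would be largest at C5 and the donating lobe largest at C4. The forecaster argued that positive character should gather on C1 with its two ring arms, and that the oxygen should close onto that carbon. It judged that the rival pairing would leave such charge on the bare C4 and would press C1 toward the carbon with the trifluoromethyl group. The forecaster expected that the path with the substituted carbon beside ring oxygen would have the lower barrier, and it guessed a size for the gap.

Unless something else is named, an energy here is an electronic energy at ωB97M-V/def2-TZVP on geometries from B3LYP-D3(BJ)/def2-SVP in the gas phase and a barrier is counted from the separated molecules. As for the order of the two barriers, the blind forecast that the substituted carbon beside ring oxygen path would have the lower barrier holds: the barrier in electronic energy above the separated molecules at ωB97M-V/def2-TZVP//B3LYP-D3(BJ)/def2-SVP in the gas phase on the substituted carbon away from oxygen path, 30.8 kcal/mol, is higher than that on the substituted carbon beside ring oxygen path, 17.1 kcal/mol.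

The size of the gap comes next. The blind forecast of 5.0 kcal/mol for the gap by which the substituted carbon beside ring oxygen path would lie below the other, both barriers taken in electronic energy above the separated molecules at ωB97M-V/def2-TZVP//B3LYP-D3(BJ)/def2-SVP in the gas phase, came out 8.7 kcal/mol too small.

How do the two paths stand, then? The substituted carbon beside ring oxygen path is favoured over the substituted carbon away from oxygen path, of the paths computed. In numbers, the barrier in electronic energy above the separated molecules at ωB97M-V/def2-TZVP//B3LYP-D3(BJ)/def2-SVP in the gas phase of the substituted carbon away from oxygen path lies 13.7 kcal/mol above that of the substituted carbon beside ring oxygen path. For the products, the reaction energy in electronic energy between the separate, relaxed molecules of the two sides at ωB97M-V/def2-TZVP//B3LYP-D3(BJ)/def2-SVP in the gas phase on the substituted carbon beside ring oxygen path, -39.7 kcal/mol, is lower than that on the substituted carbon away from oxygen path, -33.6 kcal/mol.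

What do the two saddle points look like? By bond order is meant the Wiberg bond order in the IAO basis, by charge the IAO charge, at B3LYP-D3(BJ)/def2-SVP. The optimised structure of one shows lengths of 1.98 Å for C5-C4 and 2.46 Å for O2-C1 at the transition state of the substituted carbon beside ring oxygen path. At the transition state of the substituted carbon beside ring oxygen path, O2-C1 is less advanced than C5-C4, and the transition state of the substituted carbon beside ring oxygen path is early.

The other saddle point has lengths of 2.21 Å for C5-C1 and 2.03 Å for O2-C4 at the transition state of the substituted carbon away from oxygen path. The transition state of the substituted carbon away from oxygen path is central.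

Now the atoms of the aldehyde at these two structures. For the carbon bearing the trifluoromethyl group, the charge on C5 at the transition state of the substituted carbon beside ring oxygen path, -0.11 e, is more positive than that at the transition state of the substituted carbon away from oxygen path, -0.14 e. For the oxygen, the charge on O2 at the transition state of the substituted carbon away from oxygen path, -0.40 e, is more positive than that at the transition state of the substituted carbon beside ring oxygen path, -0.48 e.

Does the barrier go along with the charge on O2?

In this pair the lower barrier in electronic energy above the separated molecules at ωB97M-V/def2-TZVP//B3LYP-D3(BJ)/def2-SVP in the gas phase goes with the more negative charge on O2 at the transition state.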